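Two rearrangements are open to `CC1=C(N)CCC1=O`, and each is defined by one bond that forms and one that breaks. In channel 2, written `C[C:1]1=[C:7](N)C[CH2:5][C:6]1=O>>C[C:1](=[C:6]=O)[C:7]1(N)C[CH2:5]1`, C5-C7 forms and C5-C6 breaks. In channel 1, written `C[C:1]1=[C:7]([NH2:2])[CH2:9]CC1=O>>C[C:1]1([C-:7]=[NH2+:2])C(=O)C[CH2:9]1`, C9-C1 forms and C9-C7 breaks. The atom labels belong to each channel's own drawing.

The reactant is a five-membered ring that holds a ketone carbon, a ring double bond bearing a methyl group at one carbon and an amino group at the other, and two methylene groups. In channel 2 the migrating atom is C5, the methylene carbon bonded to the carbonyl carbon C6. In the product `C[C:1](=[C:6]=O)[C:7]1(N)C[CH2:5]1` it is bonded to C7, the carbon that carries the amino group, and a three-membered ring stands there. C6 is drawn with two cumulated double bonds, one to oxygen and one to C1. C6-C1 rises to a double bond, and C7-C1 drops to a single bond. The reacting atoms of this transition state form a ring of four atoms.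

In channel 1 the migrating atom is C9, the methylene carbon bonded to C7. In the product `C[C:1]1([C-:7]=[NH2+:2])C(=O)C[CH2:9]1` it is bonded to C1, the carbon that carries the methyl group, and the ketone sits in a four-membered ring. C7 is left outside that ring with a formal negative charge, and N2 is drawn with a formal positive charge. C7-N2 rises to a double bond, and C7-C1 drops to a single bond. Three of the four labelled atoms form a ring at this transition state.

How long are the changing bonds at each saddle point, how far has each come, and how high does each barrier stand?

For channel 2 the optimised saddle point shows that C5-C7 at the transition state of channel 2, 1.95 Å, is shorter than C5-C6, 2.27 Å. On the measure used for bonds and atoms, by bond order is meant the Wiberg bond order in the IAO basis, by charge the IAO charge, at B3LYP-D3(BJ)/def2-SVP on the data set's geometries. On the two bonds to C5: at the transition state of channel 2, C5-C7 is less advanced than C5-C6. The charges there are -0.41 e on C5 at the transition state of channel 2, 0.37 e on C6 and 0.22 e on C7.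

For channel 1 the geometry is such that C9-C1 at the transition state of channel 1, 1.98 Å, is shorter than C9-C7, 2.07 Å. Its charges are -0.20 e on C9 at the transition state of channel 1, -0.16 e on C7 and -0.01 e on C1.

Now the energies, for which barriers are counted from the reactant as the data set optimised it on its own; unless something else is named they are given in electronic energy, in the gas phase, at B3LYP-D3/TZVP. The energies are the RGD1 data set's own, at B3LYP-D3/TZVP; the set assigned each saddle point to its reaction with a trained classifier and reports no path followed from any of them at a DFT level; bond orders and charges are ours, at B3LYP-D3(BJ)/def2-SVP on the data set's geometries. For the two barriers the calculation finds that going from channel 1 to channel 2 lowers the barrier in electronic energy at B3LYP-D3/TZVP in the gas phase (above the reactant as the data set optimised it on its own) by 14.2 kcal/mol, from 89.7 kcal/mol to 75.5 kcal/mol. In the comparison, channel 2 has the lower barrier of the two channels told here.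

What sets the two saddle points apart? On the two product sides, the reaction energy in electronic energy at B3LYP-D3/TZVP in the gas phase (between the molecules of the two sides, each as the data set optimised it on its own) on channel 1, 68.2 kcal/mol, is higher than that on channel 2, 49.1 kcal/mol. As to where each saddle point lies between its two sides, the transition state of channel 2 is central, and the transition state of channel 1 is late.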